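`CC[C:7]#[N+:2][CH2-:1].CC[CH:9]=[C:4](C)C>>CC[C:7]1=[N:2][CH2:1][C@@H:9](CC)[C:4]1(C)C`

`CC[C:7]#[N+:2][CH2-:1].C[C:4](C)=[CH:9]C(F)(F)F>>CC[C:7]1=[N:2][CH2:1][C@@H:9](C(F)(F)F)[C:4]1(C)C`

Each of the two reactions drawn here, read from left to right, is a 1,3-dipolar cycloaddition of a nitrile ylide to an alkene.

The single change between the two structures lies in the alkene: the group on C9 is ethyl in the ethyl member and trifluoromethyl in the trifluoromethyl member. The nitrile ylide is the same molecule in both, a chain of C1, N2 and C7. C1 is a methylene end with a negative formal charge, N2 carries a positive formal charge, and C7 bears an ethyl group and is joined to N2 by a triple bond. In each alkene a double bond joins C4 and C9; C4 carries two methyl groups, and C9 carries one hydrogen and the varied group. C7-C4 forms and C1-C9 forms, two new bonds in each reaction. C4-C9 drops to a single bond. No bond breaks as drawn. C9 is itself a reacting atom, so the varied group sits directly on an atom that takes on a new bond. Each product is a five-membered ring of C1, N2, C7, C4 and C9, with a double bond between C7 and N2. In that ring C4 holds the two methyl groups, C7 the ethyl group, and C9, a stereocentre, the varied group and its hydrogen.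

The energies at both levels rest on the geometries optimised at B3LYP-D3(BJ)/def2-SVP; two barriers that lie 1.0 kcal/mol or less apart count as too close to call; all barriers here are electronic energies in the gas phase; both members' barriers are counted from the separated molecules. At M06-2X/def2-TZVP, the ethyl member has a barrier of 10.0 kcal/mol and the trifluoromethyl member one of 3.9 kcal/mol: the two lie 6.1 kcal/mol apart, and the trifluoromethyl member has the lower barrier. The ethyl member comes to a barrier of 9.6 kcal/mol at ωB97M-V/def2-TZVP, the trifluoromethyl member to one of 3.6 kcal/mol: the trifluoromethyl member has the lower barrier, by 6.0 kcal/mol. Between M06-2X/def2-TZVP and ωB97M-V/def2-TZVP the two barriers move by -0.4 kcal/mol (the ethyl member) and -0.3 kcal/mol (the trifluoromethyl member); with its sign, as the trifluoromethyl member's barrier less the ethyl member's, the gap reads -6.1 kcal/mol and then -6.0 kcal/mol: a move of 0.1 kcal/mol. Taking the counted pairs of the class together, 102 pairs of 130 reactions, barriers move by 0.3 kcal/mol in the median, gaps by 0.2 kcal/mol, each taken without its sign; in eight of ten pairs the gap moves by 0.4 kcal/mol at most; of the 80 pairs whose gap is called at M06-2X/def2-TZVP, the order at ωB97M-V/def2-TZVP is the same in 77, the reverse in none and too close to call in 3; the count takes in this pair too. As for a further pair of this class, the gap at ωB97M-V/def2-TZVP is usually found within 0.4 kcal/mol of the gap at M06-2X/def2-TZVP; a barrier by itself moves by 0.3 kcal/mol in the median, more than a gap (0.2 kcal/mol) but less than twice as far; the 0.4 kcal/mol comes from the spread of the gaps' moves and says nothing of the error of either level. Worked on this pair: a move of 0.1 kcal/mol, within the allowance of 0.4 kcal/mol; and the order stands: the lower barrier is the trifluoromethyl member's at M06-2X/def2-TZVP and at ωB97M-V/def2-TZVP.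

How often such an estimate holds was counted on some computed cases of the class; for further cases it may hold less often.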